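The forecaster had the structures and the bonds that change. It had no number from the calculation. I start where it started, with the drawing.

The reactant is `C[C:6]1=[C:7](c2ccoc2)[CH2:2][S:5](=O)(=O)[CH2:1]1`. Its ring has five atoms: S5, C1, C6, C7 and C2. S5 carries two oxygens. C6 bears a methyl group and C7 bears a furyl ring. The ring double bond sits between C6 and C7. C1 and C2 are the two methylene groups, each tied to S5. Now the products: `[CH2:1]=[C:6](C)[C:7](=[CH2:2])c1ccoc1` and `O=[S:5]=O`. Sulfur dioxide leaves. Two bonds break: C1-S5 and C2-S5. The four ring carbons stay behind as a diene. C2-C7 rises to a double bond. C6-C1 rises to a double bond. C7-C6 drops to a single bond. That much is plain from the drawing.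

Now to what the forecaster made of it. The forecaster judged the step a cheletropic extrusion. It reasoned that two strong carbon-sulfur bonds would have to lengthen before the diene gained its conjugation. It guessed the height of the barrier from that demand. The forecaster reasoned that the groups on C6 and C7 would have a secondary influence. The forecaster mistakenly held that the furyl ring should delocalize whatever develops at C7 as C2-S5 weakens, though any charge or radical character would sit on C2 and C6, the ends of that allyl unit, and not on C7. The forecaster concluded that the C2 side would be the more willing to let go. It expected C2-S5 to stretch further than C1-S5. The forecaster pictured both bonds stretched but unbroken, and it pictured the transition state about midway along the path.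

I turn to the calculation. Before any energy, I fix the terms: energies are given in free energy (harmonic, 1 atm) at ωB97M-V/def2-TZVP//B3LYP-D3(BJ)/def2-SVP in the gas phase, unless something else is named, and a barrier is counted from the minimum at the reactant end of the path.

The height of the climb comes next. The calculation gives a 34.0 kcal/mol barrier in free energy (harmonic, 1 atm) above the minimum at the reactant end of the path at ωB97M-V/def2-TZVP//B3LYP-D3(BJ)/def2-SVP in the gas phase. The blind forecast of 32.0 kcal/mol for the barrier in free energy (harmonic, 1 atm) above the minimum at the reactant end of the path at ωB97M-V/def2-TZVP//B3LYP-D3(BJ)/def2-SVP in the gas phase came out 2.0 kcal/mol too low, which counts as a hit. The step as a whole comes out with a 10.8 kcal/mol reaction energy in free energy (harmonic, 1 atm) between the minima at the two ends of the path at ωB97M-V/def2-TZVP//B3LYP-D3(BJ)/def2-SVP in the gas phase.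

Now the two breaking bonds. I anchor them in the starting ring, which has C2-S5 measuring 1.83 Å at the reactant end of the path and C1-S5 measuring 1.83 Å. Then I go to the transition state. There the optimised structure has C2-S5 measuring 2.11 Å at the transition state. The forecast of 2.55 Å for C2-S5 came out 0.44 Å too long. The other bond comes next, with C1-S5 measuring 2.48 Å. The forecast of 2.35 Å for C1-S5 came out 0.13 Å too short, which counts as a hit. The guess that C2-S5 would stretch further than C1-S5 did not hold.

How far have the two bonds come? I need a definition before I answer: the charges are IAO charges and the bond orders are of Wiberg's kind, in the IAO basis, at B3LYP-D3(BJ)/def2-SVP. The transition state holds C2-S5 with a bond order of 0.47 at the transition state and C1-S5 with a bond order of 0.27. I look at the carbon frame as well. It stands at C2-C7 with a bond order of 1.27, C6-C1 with a bond order of 1.44 and C7-C6 with a bond order of 1.38. I check the sulfur too. The path opens with a charge of 1.93 e on S5 at the reactant end of the path, and next comes a charge of 1.52 e on S5 at the transition state.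

Back to the two breaking bonds. C2-S5 has made 41% of its change in bond order, and C1-S5 has made 65% of its change in bond order. The two breaking bonds have made 53% of their change in bond order on average. On the place of the saddle point along the path, the blind forecast that the transition state would be central holds: the saddle point is central.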